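Question: for the thermal cleavage of `COC(=O)[C@H]1CC(=O)N1C` into `C=CC(=O)OC` and `CN=C=O`, which ring bond goes, where does the transition state lie, and how high is the barrier?

Start with what the drawn structure shows. The reactant, with labels `COC(=O)[C@H:7]1[CH2:3][C:4](=O)[N:5]1C`, is a four-membered ring made of C7, C3, C4 and N5. C7 carries the methyl ester group and one hydrogen. C3 is a plain methylene. C4 is the carbonyl carbon of the ring, and N5 carries a methyl group. The products tell which bonds change. C3-C4 breaks and C7-N5 breaks. C3-C7 rises to a double bond and ends as the alkene of the acrylate ester. N5-C4 rises to a double bond and ends inside the isocyanate.

From the structures alone, a forecaster reasoned as follows. The small ring should force both ring bonds to give way on one pass over one saddle, and the second bond was expected to go on continuously from the first with no hidden intermediate between them. The forecaster argued that the two bonds are not equivalent. It assumed that stretching C7-N5 would leave electron density on C7 that the ester group could spread out (probably a mistake, as that bond's electrons should shift toward the more electronegative N5), while the lone pair on N5 could begin to push toward C4. C3-C4 was thought to have no such help, so it should give way after C7-N5. The forecaster judged that the step would cost energy overall, which should push the saddle past the midpoint. It reasoned that the ester's supposed help at C7 would pull the saddle back again, so its guess was a central transition state. For the barrier, the forecaster reasoned that the release of the ring and the two new pi bonds would repay only part of the cost of two sigma bonds.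

Now the path itself, from the reactant end. Two conventions apply throughout: barriers are counted from the minimum at the reactant end of the path; unless something else is named they are given in electronic energy, in the gas phase, at B3LYP-D3(BJ)/def2-SVP; and the charges are IAO charges and the bond orders are of Wiberg's kind, in the IAO basis.

Look at the two ring bonds near the start of the stretch. 4% into the stretch of the path in which the bonds change, the electronic energy at B3LYP-D3(BJ)/def2-SVP in the gas phase stands at 20.0 kcal/mol above the minimum at the reactant end of the path; C3-C4 is 1.53 Å long (bond order 0.92), C7-N5 is 1.68 Å long (0.85).

Which of the two gives way, and in what sequence? Turning to the sequence: the blind forecast that C7-N5 would change before C3-C4 along the path holds: along the path C7-N5 changes before C3-C4. The forecast that the path would run in one stage holds: along the path the bonds change in one stage.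

Where is the top of the path? The transition state lies at 68% of the stretch of the path in which the bonds change. As for its position, the blind forecast that the transition state would be central does not hold: judged by how far the bond changes have come, the transition state is late.

How high is that top? The path's summit corresponds to a barrier in electronic energy above the minimum at the reactant end of the path at B3LYP-D3(BJ)/def2-SVP in the gas phase that comes to 55.8 kcal/mol. A single-point energy on the same geometries yields a barrier in electronic energy above the minimum at the reactant end of the path at ωB97M-V/def2-TZVP//B3LYP-D3(BJ)/def2-SVP in the gas phase that comes to 59.6 kcal/mol. On the height of the climb, the blind forecast of 47.0 kcal/mol for the barrier in electronic energy above the minimum at the reactant end of the path at B3LYP-D3(BJ)/def2-SVP in the gas phase came out 8.8 kcal/mol too low.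

Finally, look at the same two ring bonds just beyond the summit, on the product side. 76% into the stretch of the path in which the bonds change, the electronic energy at B3LYP-D3(BJ)/def2-SVP in the gas phase stands at 54.4 kcal/mol above the minimum at the reactant end of the path; C3-C4 is 1.98 Å long (bond order 0.32), C7-N5 is 2.31 Å long (0.10).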